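Begin at the reactant end of the path, before any bond has started to change. The whole step, as drawn, is `COC(OC)[C:2]1=[C:5](C#N)[C@H:8]2O[C@@H:4]1[CH:6]=[CH:3]2>>COC(OC)[C:2]#[C:5]C#N.o1[cH:8][cH:3][cH:6][cH:4]1`. The step drawn here, read from left to right, is a retro-Diels-Alder loss of an alkyne from a 7-oxanorbornadiene to a furan.

What do you have in front of you at that end? One molecule, `COC(OC)[C:2]1=[C:5](C#N)[C@@H:8]2[CH:3]=[CH:6][C@H:4]1O2`, a bicycle with six ring carbons and one ring oxygen. Trace the carbon ring with me: C8 is bonded to C3, C3 to C6, C6 to C4, C4 to C2, C2 to C5, and C5 closes the ring at C8. The oxygen bridges C8 and C4, and each of these two bridgehead carbons carries one hydrogen. Two double bonds are drawn in the bicycle, C3-C6 and C2-C5.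

What sits on the reacting atoms? C2 carries a dimethoxymethyl group, a carbon with one hydrogen and two methoxy groups. C5 carries a cyano group. C3 and C6 carry one hydrogen each. Look next door as well: the carbon with the cyano group is bonded to C8, the carbon with the dimethoxymethyl group is bonded to C4, and the ring oxygen is bonded to both C8 and C4.

Which bonds have to go? Two bonds break, C8-C5 and C4-C2, and with them the bicycle comes apart into two molecules. No bond forms between atoms that were unconnected in the reactant.

What becomes of the two-carbon piece? It leaves as `COC([C:2]#[C:5]C#N)OC`. C2-C5 rises to a triple bond, and C2 keeps the dimethoxymethyl group while C5 keeps the cyano group.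

And the rest of the bicycle? It stays behind as `[cH:6]1[cH:3][cH:8]o[cH:4]1`. The furan is a five-membered ring with one oxygen, and all its carbons carry hydrogen alone. Within it, C8-C3 rises to a double bond, C6-C4 rises to a double bond, and C3-C6 drops to a single bond. The oxygen stays bonded to C8 and C4.

You now have both ends of the path. Where between them does the saddle point stand, and where does this step stand among its like?

How far a bond has come means the share that it has made of its change in Wiberg bond order between the path's two ends; energies are electronic, at B3LYP-D3(BJ)/def2-SVP, in the gas phase, counted from the minimum at the reactant end of the path. 30.8 kcal/mol up to the saddle point, +9.9 kcal/mol from end to end of the path. At the saddle point C8-C5 measures 2.39 Å (bond order 0.27) and C4-C2 measures 1.96 Å (bond order 0.48). 61%: so far, on the mean, the two breaking bonds have come at the saddle point; over 224 steps of the class, computed alike, the median is 60%, and the middle eight tenths run from 59% to 63%: this step lies inside that span. Up to a reaction energy of +11.2 kcal/mol, their median, these steps make up the less uphill half, with saddle points at a median of 60%; the other half at 61%: within a point of each other: in this class the two halves do not part; this step is of the less uphill half. From class to class: of the 167 classes computed alike, the third whose median reaction energies are the most downhill (-107.9 kcal/mol to -35.0 kcal/mol) has its classes' saddle points at a median of 26%, the middle third 39%, the third at the uphill end (-7.8 kcal/mol to +38.4 kcal/mol) 51%; this step's class, at +11.2 kcal/mol, is of the last third; for related steps textbooks know this direction, the more downhill the earlier the saddle point, as the Hammond postulate. In this step's class the bonds have come within 3 points of the class's median in eight of ten or more of the steps: so much to allow for on a next step of the class. On the same geometries the more reliable ωB97M-V/def2-TZVP gives this step a barrier of 39.1 kcal/mol and a reaction energy of +15.5 kcal/mol. At ωB97M-V/def2-TZVP the median reaction energy for this step's class would be about +14 kcal/mol in place of +11.2 kcal/mol.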